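Here is the step on the board: `CS[C:1]1=[C:6](C)[C@H:2]2[C:11](=O)[O:10][C@@H:9]1[CH:4]=[CH:3]2>>O=[C:11]=[O:10].CS[c:1]1[cH:9][cH:4][cH:3][cH:2][c:6]1C`.

The forecaster thought at once of the driving force. The forecaster reasoned that it would be very large, with a benzene ring and a linear molecule of carbon dioxide coming out of a bicyclic system.

The step drawn here, read from left to right, is a retro-Diels-Alder loss of carbon dioxide from the bicyclic adduct of a 2-pyrone and an alkyne.

Before we go on, read the drawing with me. Start on the left of the arrow. C1 and C6 share a double bond, and so do C3 and C4. C1 carries the methylthio group, and C6 carries a methyl group. C2 and C9 are the bridgeheads. A bridge of two atoms, C11 and O10, spans them, and C11 also carries the carbonyl oxygen. What must go? C2-C11 and C9-O10 break, and C11 leaves with O10 as carbon dioxide. The six remaining carbons form the ring on the right of the arrow, where the sulfur group and the methyl group stand on neighbouring carbons, C1 and C6.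

What did a driving force of that kind mean for the saddle point? The forecaster concluded that the step would be strongly exergonic. It reasoned that the transition state should therefore lie on the reactant side of the path and be early.

And the two bonds that break? The forecaster judged the carbon-oxygen bond to be the weaker and the more polar of the pair. It pictured the methylthio group on C1 as a help to C9 in carrying positive character, probably mistakenly, since the sulfur sits on the middle carbon of an allyl unit and cannot share that charge by resonance. The forecaster expected C9-O10 to be further along in breaking and to be stretched more than C2-C11 at the transition state.

How high a barrier? The forecaster reasoned that the benzene ring would already be partly felt at the transition state, and it guessed a barrier on that ground.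

Now you turn to the calculation, and you begin with the geometry. Where do the two bonds start? They begin with a C2-C11 distance of 1.55 Å at the reactant end of the path and a C9-O10 distance of 1.47 Å.

Now go to the saddle point, which has a single imaginary frequency of 557i cm-1. What has happened to the carbon-carbon bond there? The optimised structure has a C2-C11 distance of 1.74 Å at the transition state. The forecast of 2.10 Å for C2-C11 came out 0.36 Å too long.

And the carbon-oxygen bond? Here you read a C9-O10 distance of 1.94 Å. The forecast of 2.30 Å for C9-O10 came out 0.36 Å too long.

Look next at the motion across the saddle. C2-C11 makes up 44% of the stretching of the two breaking bonds in the imaginary mode, and C9-O10 makes up 56% of the stretching of the two breaking bonds in the imaginary mode.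

You need one definition now: by bond order is meant the Wiberg bond order in the IAO basis, by charge the IAO charge, at B3LYP-D3(BJ)/def2-SVP. With that in hand, how far have the bonds come? The two breaking bonds stand at a C2-C11 bond order of 0.66 at the transition state and a C9-O10 bond order of 0.44. Inside the ring of six carbons you find a C3-C4 bond order of 1.71 and a C6-C1 bond order of 1.61. The departing carbon dioxide shows an O10-C11 bond order of 1.41. C2-C11 has made 27% of its change in bond order, and C9-O10 has made 50% of its change in bond order. On average the two breaking bonds stand at 39% of their change in bond order. As for the sequence, along the path C2-C11 lags behind C9-O10, and along the path the bonds change in one stage. The blind forecast that the transition state would be early holds: the transition state is early.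

Now the energies, and you need their terms: the level is ωB97M-V/def2-TZVP//B3LYP-D3(BJ)/def2-SVP in the gas phase and the energies are given in free energy (low modes after Grimme, 1 M), unless something else is named; a barrier is counted from the minimum at the reactant end of the path. The step as a whole carries a -49.9 kcal/mol reaction energy in free energy (low modes after Grimme, 1 M) between the minima at the two ends of the path at ωB97M-V/def2-TZVP//B3LYP-D3(BJ)/def2-SVP in the gas phase.

And how high is the climb to the saddle point? With the saddle point and the minima on both sides kept as optimised at B3LYP-D3(BJ)/def2-SVP, the barrier in free energy (low modes after Grimme, 1 M) above the minimum at the reactant end of the path in the gas phase comes to 12.8 kcal/mol at B3LYP-D3(BJ)/def2-SVP, 12.2 kcal/mol at B3LYP-D3(BJ)/6-31G(d), 16.0 kcal/mol at ωB97X-D/6-311+G(d,p), 16.5 kcal/mol at ωB97X-D/def2-TZVP and 17.5 kcal/mol at ωB97M-V/def2-TZVP. The blind forecast of 27.0 kcal/mol for the barrier in free energy (low modes after Grimme, 1 M) above the minimum at the reactant end of the path at ωB97M-V/def2-TZVP//B3LYP-D3(BJ)/def2-SVP in the gas phase came out 9.5 kcal/mol too high.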